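Notes to self on the ring opening of `C=C[C:6]12N[N:1]1[C:9](N)=[CH:7]2` to `C=C[c:6]1[nH][n:1][c:9](N)[cH:7]1`.

Start with what the drawing shows. C6 is the crowded centre of the reactant in terms of connections: it carries the vinyl group, it is bonded to the ring nitrogen that bears a hydrogen, to N1 and to C7. That puts C6 in two rings at once. One is the three-membered ring made of C6, the nitrogen with the hydrogen, and N1. The other is the four-membered ring made of C6, N1, C9 and C7. C9 carries the amino group and is drawn with a double bond to C7. The bond shared by the two rings is C6-N1, and it breaks. No bond forms. Once the shared bond is gone, the same five atoms make up one five-membered ring, the pyrazole of the product, still with the vinyl group on C6 and the amino group on C9.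

Now the expectation from the structures alone. The forecaster reasoned that opening both small rings and making the pyrazole should release a lot of energy. It reasoned that the transition state should therefore be early. For the height of the climb, the forecaster thought that an opening of this kind would normally meet an orbital-symmetry obstacle. The forecaster argued that the nitrogen lone pairs, the amino group and the vinyl group should open a polar route, and that the barrier should come out below that of an all-carbon analogue. The forecaster assumed that the rest of the ring would adjust continuously while the one bond stretches, so the path should have a single stage.

Conventions for everything below: barriers are counted from the minimum at the reactant end of the path; unless something else is named they are given in electronic energy, in the gas phase, at B3LYP-D3(BJ)/def2-SVP. Also, by bond order is meant the Wiberg bond order in the IAO basis, by charge the IAO charge.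

Then along the path, watching only the shared bond. A point in the opening part of the stretch comes up for inspection: 25% into the stretch of the path in which the bonds change, the electronic energy at B3LYP-D3(BJ)/def2-SVP in the gas phase stands at 7.4 kcal/mol above the minimum at the reactant end of the path; C6-N1 is 1.65 Å long (bond order 0.78).

Next thing to look at is the top of the profile, again with an eye on the length and bond order of the shared bond. There, 79% into that stretch the energy stands at 16.3 kcal/mol; C6-N1 is 1.90 Å long (bond order 0.44).

For the height of the climb the path itself has a barrier of 16.3 kcal/mol in electronic energy above the minimum at the reactant end of the path at B3LYP-D3(BJ)/def2-SVP in the gas phase. A single-point check on the same geometries yields a barrier of 19.2 kcal/mol in electronic energy above the minimum at the reactant end of the path at ωB97M-V/def2-TZVP//B3LYP-D3(BJ)/def2-SVP in the gas phase.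

On the height, the blind forecast of 17.0 kcal/mol for the barrier in electronic energy above the minimum at the reactant end of the path at B3LYP-D3(BJ)/def2-SVP in the gas phase lies 0.7 kcal/mol over the calculated value and counts as a hit.

As to where the saddle point sits, the blind forecast that the transition state would be early does not hold: judged by how far the bond changes have come, the transition state is late.

The forecast that the path would run in one stage holds: the path has a single stage.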